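The bonds to make and break in `COC(=O)[c:8]1nc[cH:7][n:2][n:1]1.c1ccc([C:4]#[CH:5])nc1>>COC(=O)[c:8]1nc[cH:7][c:4](-c2ccccn2)[cH:5]1.[N:2]#[N:1]` are, by atom label, C8-C5 and C7-C4 to make and C8-N1 and N2-C7 to break. As drawn, from left to right, this step is a Diels-Alder reaction of a triazine or pyridazine with an alkyne in which dinitrogen leaves in the same kinetic step. From the saddle point the path followed at this level leads down to the aromatic ring and dinitrogen and passes the bicyclic adduct's geometry without stopping at a minimum. The triazine `COC(=O)[c:8]1nc[cH:7][n:2][n:1]1` is a six-membered ring of three nitrogens and three carbons. C8 stands between N1 and the unlabelled ring nitrogen, and it carries the methyl ester group. C7 stands between N2 and an unlabelled ring carbon, and it carries a hydrogen. N1 and N2 are bonded to each other, and that link joins C8 to C7 along one side of the ring. The alkyne `[CH:5]#[C:4]c1ccccn1` has its triple bond between C4 and C5. C5 is the terminal carbon and carries a hydrogen. C4 carries a pyridine ring, attached through the carbon next to that ring's nitrogen. The new bonds pair the alkyne's hydrogen-bearing end with the ring carbon that has the ester, and its pyridine-bearing end with the ring carbon that has the hydrogen. N1 and N2 leave the ring as dinitrogen, `[N:2]#[N:1]`, with a triple bond between them. The new ring of `COC(=O)[c:8]1[cH:5][c:4](-c2ccccn2)[cH:7]cn1` is a pyridine, with C4 and C5 standing where N2 and N1 stood, and its one nitrogen is the unlabelled nitrogen of the triazine. In it C8 bears the ester group, C4 bears the pyridine ring from the alkyne, and C5 and C7 each bear a hydrogen. In this class two molecules meet at the saddle point; its barriers here are measured from the separated molecules, at B3LYP-D3(BJ)/def2-SVP, on that level's own geometries and harmonic frequencies, each gas ideal at 1 atm, 298.15 K. Three terms lead from the electronic barrier to the free energy of activation: zero-point energy, thermal enthalpy, and minus the temperature times the entropy, each as a change. This step has an electronic barrier of 14.8 kcal/mol; in free energy it stands at 28.6 kcal/mol: a correction of +13.8 kcal/mol. +13.6 kcal/mol is the entropy term by itself: where two molecules moved and turned freely, one unit does so at the saddle point, and the rest has become vibration. +13.8 kcal/mol is the median correction over 40 of the class's steps, and +12.2 kcal/mol to +14.7 kcal/mol holds four in five of them; the step told here lies inside that range. To estimate a further step of this class, add 13.8 kcal/mol to its electronic barrier and expect to be within 1.6 kcal/mol, as for at least four in five counted steps. On this step the rule predicts 28.6 kcal/mol, the calculation finds 28.6 kcal/mol, 0.0 kcal/mol away, inside the margin.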